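Let us begin with what the forecaster could see, and what it could not. It had the structures, the bonds that change, the level and the medium. It had no number from the calculation: no energy, no length, no bond order. You are in the same seat now. Here is the reaction as drawn: `C=C/[CH:4]=[C:5](C(OC)OC)\[CH:6]=[CH:3]/[CH3:1]>>C=C[CH2:4]/[C:5](C(OC)OC)=[CH:6]\[CH:3]=[CH2:1]`.

As drawn, from left to right, this step is a [1,5]-sigmatropic hydrogen shift.

What can you read off the drawing? On the left, H1 sits on the methyl carbon C1. C1 is bonded to C3, C3 is double-bonded to C6, C6 is single-bonded to C5, and C5 is double-bonded to C4. C4 carries a vinyl group and C5 carries the dimethoxymethyl group. On the right, the former H1 sits on C4, and C1 is a methylene end double-bonded to C3. The H1-C1 bond breaks and the H1-C4 bond forms. C1-C3 rises to a double bond, and so does C6-C5. C3-C6 drops to a single bond, and so does C5-C4.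

How high should the barrier be? The forecaster pictured H1 crossing between the ends of this chain in a single concerted move. It expected the dimethoxymethyl group to perturb the step only weakly. The forecaster thought that the vinyl group should spread the radical-like character at the receiving end and ease the barrier a bit. The forecaster reasoned that the product loses conjugation and alkene substitution. That loss should make the step somewhat endothermic. The forecaster concluded with one figure for the barrier.

And the transition state? The forecaster pictured a roughly symmetric arrangement with both partial bonds to H1 stretched. The forecaster reasoned that an endothermic step should leave H1-C4 slightly longer than H1-C1, but it had Hammond's postulate backwards: by that rule, an endothermic step favours a later transition state, with the forming bond shorter than the breaking one. It judged that the difference would be small, and it concluded that the transition state would be central. The forecaster then settled on one figure for each of the two bonds to H1.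

Now you can open the calculation. Before any energy, a word on how to read them: unless the sentence names something else, read every energy as free energy (low modes after Grimme, 1 atm) at PBE0-D3(BJ)/def2-SVP on geometries from B3LYP-D3(BJ)/def2-SVP in the gas phase and every barrier as measured from the reactant at its lowest located minimum.

How high is the climb? The calculation gives a 33.5 kcal/mol barrier at PBE0-D3(BJ)/def2-SVP//B3LYP-D3(BJ)/def2-SVP in the gas phase, in free energy (low modes after Grimme, 1 atm), above the reactant at its lowest located minimum. The blind forecast of 34.0 kcal/mol for the barrier in free energy (low modes after Grimme, 1 atm) above the reactant at its lowest located minimum at PBE0-D3(BJ)/def2-SVP//B3LYP-D3(BJ)/def2-SVP in the gas phase came out 0.5 kcal/mol too high, which counts as a hit. For the whole step, the computed value is a reaction energy of 3.7 kcal/mol at PBE0-D3(BJ)/def2-SVP//B3LYP-D3(BJ)/def2-SVP in the gas phase, in free energy (low modes after Grimme, 1 atm), between the reactant and the product, each at its lowest located minimum.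

Next, look inside the saddle point, and keep one convention in mind: the charges are IAO charges and the bond orders are of Wiberg's kind, in the IAO basis, at B3LYP-D3(BJ)/def2-SVP. Around H1 the optimised structure has H1-C4 with a bond order of 0.44 at the transition state and H1-C1 with a bond order of 0.46. The chain shows C1-C3 with a bond order of 1.42 and C3-C6 with a bond order of 1.40. The remaining chain bonds show C6-C5 with a bond order of 1.48 and C5-C4 with a bond order of 1.28.

How far does that take the two bonds to H1? H1-C4 stands at 48% of its change in bond order, and H1-C1 stands at 52% of its change in bond order. On average the two forming and breaking bonds stand at 50% of their change in bond order. The blind forecast that the transition state would be central holds: the transition state is central. H1-C1 and H1-C4 are about equally far along at the transition state, with a synchronicity of 0.95 at the transition state. And over the whole path? Along the path the bonds change in one stage, and along the path H1-C1 and H1-C4 change together.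

What do the charges do? For the migrating atom, the calculation has 0.14 e on H1 at the reactant end of the path and 0.14 e on H1 at the transition state. The atom it departs from carries -0.39 e on C1 at the reactant end of the path and -0.34 e on C1 at the transition state. The atom receiving it carries -0.15 e on C4 at the reactant end of the path and -0.21 e on C4 at the transition state.

That leaves the lengths. On the C1 side, the path opens with H1-C1 at 1.10 Å at the reactant end of the path. The saddle point brings H1-C1 at 1.44 Å at the transition state. The forecast of 1.38 Å for H1-C1 came out 0.06 Å too short, which counts as a hit. On the C4 side, the path closes with H1-C4 at 1.10 Å at the product end of the path. The saddle point has H1-C4 at 1.46 Å at the transition state. The forecast of 1.44 Å for H1-C4 came out 0.02 Å too short, which counts as a hit.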